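`CC(C)/[C:6](C)=[S+:9]/[O-:3].C[C:4]#[C:7]Br>>CC(C)[C@@:6]1(C)[S:9][O:3][C:7](Br)=[C:4]1C`

`C/[C:6](c1c(F)c(F)c(F)c(F)c1F)=[S+:9]\[O-:3].C[C:4]#[C:7]Br>>C[C@@:6]1(c2c(F)c(F)c(F)c(F)c2F)[S:9][O:3][C:7](Br)=[C:4]1C`

The two reactions drawn here belong to one class: read from left to right, each is a 1,3-dipolar cycloaddition of a sulfine (a thiocarbonyl oxide) to an alkyne.

Common to the isopropyl member and the pentafluorophenyl member are the alkyne and the reacting atoms. The alkyne carries a methyl group on C4 and a bromine atom on C7, and a triple bond joins C4 and C7. The sulfine has a carbon-sulfur double bond, C6-S9; S9 carries a formal positive charge and is bonded to O3, which carries a formal negative charge. In each member, C6 also bears a methyl group. Two bonds form: C6-C4 and O3-C7. No bond breaks as drawn. C6-S9 drops to a single bond, and C4-C7 is drawn as a double bond in the product.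

The one group that is changed is the remaining substituent on C6. In the isopropyl member it is an isopropyl group, joined through the carbon that bears its two methyl groups. In the pentafluorophenyl member it is a benzene ring with five fluorine atoms, joined through its sixth ring carbon. This group sits directly on C6, an atom that gains a bond.

Each product is a neutral ring of five atoms, running C6, S9, O3, C7, C4. Bromine stays on C7 and the methyl group on C4, while C6 is a stereocentre bearing its methyl group, the changed group, S9 and C4.

Electronic energy and the level B3LYP-D3(BJ)/def2-SVP hold for every barrier here; the energies in both media rest on the geometries optimised in the gas phase; a gap is called only where it is larger than 1.0 kcal/mol; the two barriers have one kind of zero: the separated molecules.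

The isopropyl member's barrier stands at 17.6 kcal/mol and the pentafluorophenyl member's at 15.7 kcal/mol in the gas phase, a gap of 1.9 kcal/mol with the pentafluorophenyl member as the lower.

The barriers in a conductor-like polarizable continuum model of acetonitrile are 19.6 kcal/mol for the isopropyl member and 17.5 kcal/mol for the pentafluorophenyl member: the pentafluorophenyl member has the lower one, by 2.1 kcal/mol.

From the gas phase to the conductor-like model of acetonitrile the isopropyl member's barrier moves by +2.0 kcal/mol and the pentafluorophenyl member's by +1.8 kcal/mol; the pentafluorophenyl member's barrier less the isopropyl member's makes a gap of -1.9 kcal/mol before the change and of -2.1 kcal/mol after, a move of 0.2 kcal/mol.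

Taking the counted pairs of the class together, 562 pairs of 457 reactions, 3.0 kcal/mol is the median size of a barrier's move and 0.4 kcal/mol that of a gap's; eight of ten gaps move by 1.0 kcal/mol or less; of the 276 pairs whose gap is called in the gas phase, the order is kept in the conductor-like model of acetonitrile by 221, turned round by 1 and too close to call for 54; this pair is one of those counted.

As for a further pair of this class, the gap in the conductor-like model of acetonitrile is usually found within 1.0 kcal/mol of the gap in the gas phase; a barrier by itself moves by 3.0 kcal/mol in the median, at least twice as far as a gap (0.4 kcal/mol); the 1.0 kcal/mol comes from the spread of the gaps' moves and holds nothing of the error of the continuum model.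

With 0.2 kcal/mol, the move of this pair's gap lies within the 1.0 kcal/mol that eight of ten keep; the order of the two holds, with the pentafluorophenyl member the lower in the gas phase as in the conductor-like model of acetonitrile.

How often such an estimate holds was counted on some computed cases of the class; for further cases it may hold less often.

The def2-SVP basis is too small for the bonds of oxidised sulfur. The gas-phase barriers are better taken from ωB97M-V/def2-TZVP, which on the same geometries gives 27.3 kcal/mol for the isopropyl member and 25.9 kcal/mol for the pentafluorophenyl member.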